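The bonds that have to be made and broken carry the atom labels of the reaction `O=[C:9]=[CH:6]Cl.C1C[CH:2]=[CH:1]O1>>O=[C:9]1[C@H:6](Cl)[C@@H:1]2OCC[C@H:2]12`. The step drawn here, read from left to right, is a [2+2] cycloaddition of a ketene with an alkene to a cyclobutanone. Two bonds have to be made, C6-C1 and C9-C2. What gives way is one order in each of two double bonds: C6-C9 drops to a single bond, and C2-C1 drops to a single bond. The ketene `O=[C:9]=[CH:6]Cl` has two cumulated double bonds at C9, one to oxygen and one to C6, and C9 bears nothing beyond these. C6 carries a chlorine atom and a hydrogen atom. The alkene `C1C[CH:2]=[CH:1]O1` is a five-membered ring of four carbon atoms and one oxygen atom, with its one double bond between C1 and C2. C1 is bonded to the ring oxygen and carries one hydrogen atom. C2 is bonded to a ring methylene group and carries one hydrogen atom. A second methylene group links the first to the ring oxygen, and neither of the two stands among the atoms whose bonds change. As drawn, the new bonds join the chlorine-bearing C6 to the oxygen-bearing C1, and the central ketene carbon C9 to C2. The product `O=[C:9]1[C@H:6](Cl)[C@@H:1]2OCC[C@H:2]12` has a new four-membered ring of C9, C6, C1 and C2, which shares C2-C1 with the five-membered ring. C9 is now a ring ketone carbon, with C2 as its new neighbour, and C6, C1 and C2 are each drawn with a defined configuration.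

Counted from the complex of the two partners: electronic energies, gas phase, geometries from B3LYP-D3(BJ)/def2-SVP throughout. The two molecules first bind to a complex that lies 5.8 kcal/mol below them at B3LYP-D3(BJ)/def2-SVP; from the separated molecules the saddle point stands at 0.2 kcal/mol: the barriers here count from the complex, where the climb starts. Keep basis-set superposition in mind: with a double-zeta basis, partners that sit close use each other's basis functions, so the complex and the saddle point both come out a few kcal/mol too low relative to the separated molecules. This step's barrier reads 6.0 kcal/mol at B3LYP-D3(BJ)/def2-SVP and 9.3 kcal/mol at ωB97M-V/def2-TZVP, a move by +3.3 kcal/mol. That move has a median of +3.8 kcal/mol in its class (94 steps computed alike) and runs from +2.8 kcal/mol to +5.1 kcal/mol in eight of ten: this step lies inside that span. For a next step of this class computed alike: add the class's median to the barrier at B3LYP-D3(BJ)/def2-SVP and allow for 1.3 kcal/mol: in eight of ten or more of these steps the sum lay that near the barrier at ωB97M-V/def2-TZVP. For this step the sum is 9.8 kcal/mol and the barrier at ωB97M-V/def2-TZVP 9.3 kcal/mol: 0.5 kcal/mol apart, within the allowance; taken as it is, the barrier at B3LYP-D3(BJ)/def2-SVP misses that at ωB97M-V/def2-TZVP by 3.3 kcal/mol; this step is one of the 94 steps counted.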